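`Br[C:7]([CH:4]=[CH2:6])=[CH2:8].C/[N:5]=[CH:2]/C1OCCO1`

The ring of reacting atoms at the saddle point has six members, C8, C7, C4, C6, N5 and C2, and the shape of this transition state is exo; the step is `Br[C:7]([CH:4]=[CH2:6])=[CH2:8].C/[N:5]=[CH:2]/C1OCCO1>>C[N:5]1[CH2:6][CH:4]=[C:7](Br)[CH2:8][C@H:2]1C1OCCO1`. As drawn, from left to right, this step is a hetero-Diels-Alder reaction of a diene with a heterodienophile. The bromine atom stands on C7, which is joined to C4 and to the methylene end C8; C4 carries the second methylene end, C6. In the other molecule, N5 bears a methyl group and C2 bears a five-membered ring with two oxygen atoms. Two bonds form, C8-C2 and C6-N5. C8-C7 drops to a single bond, as do C4-C6 and C2-N5, while C7-C4 rises to a double bond. The product is a six-membered ring containing N5, with the bromine atom still on C7 and the methyl group still on N5.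

The saddle point and the minima on both sides were optimised at B3LYP-D3(BJ)/def2-SVP in the gas phase; every other level named here is a single point on those structures. How high is the barrier at the level of the optimisation? What do the other levels give for this same saddle point, and how far does each stand from that first value? Throughout, energies are given in electronic energy at B3LYP-D3(BJ)/def2-SVP in the gas phase and a barrier is counted from the separated molecules, unless something else is named. The climb to the saddle point comes out as a barrier of 11.6 kcal/mol in electronic energy above the separated molecules at B3LYP-D3(BJ)/def2-SVP in the gas phase.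

The first single point exchanges the basis set and yields a barrier of 11.7 kcal/mol in electronic energy above the separated molecules at B3LYP-D3(BJ)/6-31G(d)//B3LYP-D3(BJ)/def2-SVP in the gas phase. A second single point, with another functional on the basis set of the optimisation, yields a barrier of 10.0 kcal/mol in electronic energy above the separated molecules at PBE0-D3(BJ)/def2-SVP//B3LYP-D3(BJ)/def2-SVP in the gas phase. A third, again on that basis set, yields a barrier of 15.3 kcal/mol in electronic energy above the separated molecules at ωB97X-D/def2-SVP//B3LYP-D3(BJ)/def2-SVP in the gas phase. The last differs in both functional and basis set and yields a barrier of 19.0 kcal/mol in electronic energy above the separated molecules at M06-2X/def2-TZVP//B3LYP-D3(BJ)/def2-SVP in the gas phase.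

Now the reaction energies. Formation of the product `CN1CC=C(Br)C[C@H]1C1OCCO1` comes with a reaction energy of -38.8 kcal/mol in electronic energy between the separate, relaxed molecules of the two sides at B3LYP-D3(BJ)/def2-SVP in the gas phase. The first single point yields a reaction energy of -37.5 kcal/mol in electronic energy between the separate, relaxed molecules of the two sides at B3LYP-D3(BJ)/6-31G(d)//B3LYP-D3(BJ)/def2-SVP in the gas phase. The second yields a reaction energy of -48.6 kcal/mol in electronic energy between the separate, relaxed molecules of the two sides at PBE0-D3(BJ)/def2-SVP//B3LYP-D3(BJ)/def2-SVP in the gas phase. The third yields a reaction energy of -46.4 kcal/mol in electronic energy between the separate, relaxed molecules of the two sides at ωB97X-D/def2-SVP//B3LYP-D3(BJ)/def2-SVP in the gas phase. The last yields a reaction energy of -36.4 kcal/mol in electronic energy between the separate, relaxed molecules of the two sides at M06-2X/def2-TZVP//B3LYP-D3(BJ)/def2-SVP in the gas phase.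

Each single point can now be set against the level of the optimisation, in the same order. For the exchanged basis set, in electronic energy in the gas phase, the change from B3LYP-D3(BJ)/def2-SVP to B3LYP-D3(BJ)/6-31G(d)//B3LYP-D3(BJ)/def2-SVP moves the barrier, counted from the separated molecules, by 0.1 kcal/mol: the two values count as about the same. For the second single point, in electronic energy in the gas phase, the change from B3LYP-D3(BJ)/def2-SVP to PBE0-D3(BJ)/def2-SVP//B3LYP-D3(BJ)/def2-SVP lowers the barrier, counted from the separated molecules, by 1.6 kcal/mol. For the third, in electronic energy in the gas phase, the change from B3LYP-D3(BJ)/def2-SVP to ωB97X-D/def2-SVP//B3LYP-D3(BJ)/def2-SVP raises the barrier, counted from the separated molecules, by 3.7 kcal/mol. For the last, in electronic energy in the gas phase, the change from B3LYP-D3(BJ)/def2-SVP to M06-2X/def2-TZVP//B3LYP-D3(BJ)/def2-SVP raises the barrier, counted from the separated molecules, by 7.4 kcal/mol.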